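`Fc1ccc([C@H:3]2[CH:4]=[CH:9][S:2]2)cc1>>Fc1ccc(/[CH:3]=[CH:4]/[CH:9]=[S:2])cc1`

`C1COC([C@H:3]2[CH:4]=[CH:9][S:2]2)O1>>C1COC(/[CH:3]=[CH:4]/[CH:9]=[S:2])O1`

Taken from left to right as drawn, the one reaction is a four-electron ring opening of a 2H-thiete and so is the other.

The 4-fluorophenyl member and the 1,3-dioxolan-2-yl member share one core. The left-hand side of each is a four-membered ring of S2, C3, C4 and C9 with one substituent on C3, and the right-hand side of each is an open chain running S2, C9, C4, C3. The ring as drawn has three single bonds, S2-C3, S2-C9 and C4-C3, and one double bond, C9-C4. On the right-hand side, S2-C3 is gone, and that is the one bond lost between the two sides. S2-C9 rises to a double bond, C4-C3 rises to a double bond, and C9-C4 drops to a single bond. The chain thus has a carbon-sulfur double bond at one end and a carbon-carbon double bond at the other, with a single bond between them. The one thing changed is the group on C3: a 4-fluorophenyl ring in the 4-fluorophenyl member, a 1,3-dioxolan-2-yl ring in the 1,3-dioxolan-2-yl member, bound through the carbon between its two oxygens. On both sides this group stands directly on C3, an atom whose bonds change. On the left C3 is the ring atom bonded to S2, and on the right it is the chain end opposite S2.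

A difference of 1.0 kcal/mol or less is too close to call; above that, the lower reaction energy is the more negative or less positive one; one definition serves both members: right-hand side less left-hand side, taken between the reactant and the product, each at its lowest located minimum; structures are not part of the comparison: reactants and products are those of B3LYP-D3(BJ)/def2-SVP, and so are the harmonic frequencies; only the kind of energy changes; level and medium stay B3LYP-D3(BJ)/def2-SVP and the gas phase; free energy is meant at 298.15 K, with each molecule as an ideal gas at 1 atm.

The 4-fluorophenyl member has a reaction energy of -14.7 kcal/mol in electronic energy, the 1,3-dioxolan-2-yl member one of -8.1 kcal/mol; the 4-fluorophenyl member's reaction energy is the lower of the two, by 6.6 kcal/mol.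

In free energy, -15.1 kcal/mol is computed as the reaction energy of the 4-fluorophenyl member, -9.4 kcal/mol as that of the 1,3-dioxolan-2-yl member, so that the 4-fluorophenyl member lies 5.7 kcal/mol lower.

Run the 1,3-dioxolan-2-yl member's reaction forwards and the 4-fluorophenyl member's backwards, on paper: the energy of that exchange is the 1,3-dioxolan-2-yl member's reaction energy less the 4-fluorophenyl member's.

As the kind of energy changes, the 4-fluorophenyl member's reaction energy shifts by -0.4 kcal/mol, the 1,3-dioxolan-2-yl member's by -1.3 kcal/mol; the difference reads +6.6 kcal/mol in electronic energy and +5.7 kcal/mol in free energy and so changes by 0.9 kcal/mol.

In this class, where 35 pairs of 31 reactions are counted, one reaction energy shifts by 0.4 kcal/mol and a pair's difference by 0.3 kcal/mol (median sizes); in eight pairs out of ten the difference changes by 0.7 kcal/mol at most; of 26 pairs with a lower member in electronic energy, that member is still the lower in free energy in 26, the other one in none, and the call is too close in none; this pair was itself counted.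

If the pair is a new one of this class, take the difference as it stands in electronic energy and use that value in free energy: eight pairs out of ten stay within 0.7 kcal/mol; the ranking is kept in 26 of 26 ranked pairs; for a single reaction energy the median shift is 0.4 kcal/mol, above the difference's 0.3 kcal/mol yet under two times that; the counts compare one setting with the other and give no verdict on the harmonic treatment.

Held against that rule, this pair's difference changes by 0.9 kcal/mol, outside the rule's 0.7 kcal/mol; in electronic energy as in free energy, the lower reaction energy belongs to the 4-fluorophenyl member.

How often such an estimate holds was counted on some computed cases of the class; for further cases it may hold less often.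

With the geometries unchanged, a better level, ωB97M-V/def2-TZVP, gives electronic reaction energies of -7.1 kcal/mol for the 4-fluorophenyl member and -2.5 kcal/mol for the 1,3-dioxolan-2-yl member.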